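`[OH:13][NH:11][CH3:10]>>[O-:13][NH+:11]=[CH2:10].[H][H]` is the first reaction, and I go through its named atoms one at a time. C10 is the carbon of a methyl group. It holds two hydrogens that stay and one, H10, that leaves. N11 is the nitrogen next to it. N11 holds C10 on one side, O13 on the other, and one hydrogen of its own. O13 is the oxygen of a hydroxyl group. H13 is the hydrogen on it. The molecule is a chain of three heavy atoms: carbon, nitrogen, oxygen. No ring, no multiple bond, no formal charge at the start.

Now what changes. I commit to the bonds. C10-H10 breaks. O13-H13 breaks. H13-H10 forms. That pair of atoms leaves as dihydrogen. C10-N11 rises to a double bond. What remains is `[O-:13][NH+:11]=[CH2:10]`: a methylene end at C10, a positive formal charge on N11, a negative one on O13. N11 keeps its own hydrogen. I trace the reacting atoms round: H10, C10, N11, O13, H13, and back to H10. That is a ring of five at the saddle point.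

`N[C@H:5]1C[O:4][C:3]1=[O:1]>>[O+:1]#[C-:3].N[C@H:5]1C[O:4]1` is the second reaction. Again the named atoms. C3 is a carbonyl carbon. O1 is the oxygen doubly bonded to it, and it hangs outside the ring. O4 is the ring oxygen, joined to C3 and to an unlabelled methylene carbon. C5 is a ring carbon, joined to C3 and to that same methylene carbon. C5 bears an amino group and one hydrogen, and it is drawn as a stereocentre. The ring has four members. I name them: C5, the methylene carbon, O4, C3. An ester closed into a ring, a lactone.

What changes here. C5-C3 breaks. O4-C3 breaks. C3 is then held by O1 alone. C3-O1 is drawn double at the start and triple at the end, with a negative formal charge on C3 and a positive one on O1. That fragment is carbon monoxide. C5-O4 forms. A new ring results: C5, the methylene carbon, O4. It has three members. The amino group is still on C5. Of the named atoms, C5, O4 and C3 make a ring of three at the saddle point, and C3-O1 lies outside it.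

Now I put the two side by side. Alike: each starts as one molecule and ends as two. Each expels a small molecule of two atoms. In each, two bonds break and one forms. Each product side carries one positive and one negative formal charge that the starting side does not show. Each starting molecule holds nitrogen and oxygen. I count bonds to hydrogen. In the chain: three on the methyl carbon, one on nitrogen, one on oxygen. In the lactone: two on the amino group, one on the ring carbon beside it, two on the methylene carbon. Unlike: one is an open chain, the other a ring. One small molecule is made of two hydrogens picked from the two ends of the chain. The other is a carbonyl group cut out of a ring. In the chain the charges stay on the large fragment. In the lactone they go with the small fragment. The chain ends with a new double bond. The lactone ends with a new ring. Every hydrogen of the lactone stays on the atom that held it. There are other differences besides these.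

Read off the drawings, in the first reaction a hydrogen is among the atoms whose bonds form or break, in the second reaction none is; both start from one molecule and end as more than one.

All barriers here stand at ωB97M-V/def2-TZVP on geometries from B3LYP-D3(BJ)/def2-SVP in the gas phase; each barrier is counted from the minimum at the reactant end of the path. A frequency calculation at B3LYP-D3(BJ)/def2-SVP gives the zero-point and thermal terms; the temperature is 298.15 K. The barrier of the first reaction, kind by kind, in kcal/mol: 58.8 (electronic energy), 54.1 (with zero-point energy), 53.7 (enthalpy), 54.4 (free energy, harmonic, 1 atm), 54.4 (free energy, low modes after Grimme, 1 M). For the second reaction, in kcal/mol: 59.5 in electronic energy, 54.9 with zero-point energy, 55.8 as an enthalpy, 53.5 as a free energy (harmonic, 1 atm), 53.6 as a free energy (low modes after Grimme, 1 M). Moving the standard state from 1 atm to 1 M leaves both free-energy barriers as they are: in each reaction one species goes in and one saddle point comes out. The low modes' treatment after Grimme moves the first reaction's barrier by 0.0 and the second's by +0.1 kcal/mol in the last step, apart from the standard state.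

Dihydrogen leaves one molecule and carbon monoxide the other, and in the calculation adding zero-point energy moves the first reaction's barrier by -4.7 and the second's by -4.6 kcal/mol: about the same step in both. Five bonds to hydrogen stand in each starting molecule, and the first reaction has five modes above 2,500 cm-1 in the reactant and three at the saddle point; the second has five and five; in both the first count equals the number of bonds to hydrogen atoms. C10-H10 and O13-H13, both bonds to hydrogen, break on the way to dihydrogen; of the two zero-point steps the modes above 2,500 cm-1 give -9.1 in the first reaction and -0.9 kcal/mol in the second, 8.2 kcal/mol apart, the lower in the first reaction; all other modes together give +4.4 in the first and -3.7 kcal/mol in the second. Placed among computed pairs of its kind, this pair's two zero-point steps are about the same; in 78 of 100 pairs of this kind the zero-point step is the lower where a hydrogen is among the atoms whose bonds form or break. Next to other reactions whose reacting atoms close a ring of five, the first reaction's zero-point step, -4.7 kcal/mol, lies between the first and the last tenth of the 159 reactions from one molecule with a hydrogen among the atoms whose bonds form or break, whose changing bonds close a ring of five: median -4.5, first and last tenth -6.8 and -3.0 kcal/mol. In the expulsion of carbon monoxide through a ring of three, -4.6 kcal/mol is the second reaction's zero-point step; the 665 reactions from one molecule with no hydrogen among the atoms whose bonds form or break, whose changing bonds close a ring of three, have a median of -1.8, with the first tenth at -2.6 and the last at -1.0 kcal/mol: it lies below the first. From chain to dihydrogen, from ring to carbon monoxide: the two barriers lie within 1.0 kcal/mol of each other at both ends of the series, in electronic energy and in free energy (low modes after Grimme, 1 M).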